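I start with the bonds in `C[C:3](=[O:6])[N-:1][N+:4]#[C:7]c1ccccn1>>C[c:3]1[o:6][c:7](-c2ccccn2)[n:4][n:1]1`. C7-O6 has to form, and nothing is drawn as breaking. C3-O6 drops to a single bond. N1-C3 gains double-bond character. C7-N4 is drawn as a triple bond on the left and as a ring bond on the right. The new ring on the right has five members. As drawn, from left to right, this step is a ring closure of an N-acyl nitrile imine to a 1,3,4-oxadiazole.

So what do I ask? How high is the barrier to this closure? Which number do I mean when I say the barrier? What happens to it as I pass from one kind of energy to the next? From where do I count it?

Before any number I fix the frame: the level is ωB97M-V/def2-TZVP//B3LYP-D3(BJ)/def2-SVP in the gas phase and the energies are given in electronic energy, unless something else is named; a barrier is counted from the reactant at its lowest located minimum. Within that frame, the calculation gives a barrier in electronic energy above the reactant at its lowest located minimum at ωB97M-V/def2-TZVP//B3LYP-D3(BJ)/def2-SVP in the gas phase that comes to 4.7 kcal/mol.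

Now I go through the kinds of energy, one at a time. Zero-point energy is the vibrational energy that a molecule keeps in its lowest vibrational state. Taking it in, I reach a barrier in electronic energy with zero-point energy above the reactant at its lowest located minimum at ωB97M-V/def2-TZVP//B3LYP-D3(BJ)/def2-SVP in the gas phase that comes to 4.5 kcal/mol. Going from electronic energy to electronic energy with zero-point energy at B3LYP-D3(BJ)/def2-SVP in the gas phase moves the barrier, counted from the reactant at its lowest located minimum, by 0.2 kcal/mol, which counts as about the same.

Enthalpy comes next, and I note a barrier in enthalpy above the reactant at its lowest located minimum at ωB97M-V/def2-TZVP//B3LYP-D3(BJ)/def2-SVP in the gas phase that comes to 3.8 kcal/mol. Going from electronic energy to enthalpy at B3LYP-D3(BJ)/def2-SVP in the gas phase moves the barrier, counted from the reactant at its lowest located minimum, by 0.9 kcal/mol, which counts as about the same.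

Free energy is the next kind, and here I find a barrier in free energy (harmonic, 1 atm) above the reactant at its lowest located minimum at ωB97M-V/def2-TZVP//B3LYP-D3(BJ)/def2-SVP in the gas phase that comes to 6.0 kcal/mol. Going from electronic energy to free energy (harmonic, 1 atm) at B3LYP-D3(BJ)/def2-SVP in the gas phase raises the barrier, counted from the reactant at its lowest located minimum, by 1.3 kcal/mol.

What about the treatment of the low modes? The computed value is a barrier in free energy (low modes after Grimme, 1 atm) above the reactant at its lowest located minimum at ωB97M-V/def2-TZVP//B3LYP-D3(BJ)/def2-SVP in the gas phase that comes to 5.3 kcal/mol. Going from electronic energy to free energy (low modes after Grimme, 1 atm) at B3LYP-D3(BJ)/def2-SVP in the gas phase moves the barrier, counted from the reactant at its lowest located minimum, by 0.6 kcal/mol, which counts as about the same.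

Then the standard state. I take a barrier in free energy (harmonic, 1 M) above the reactant at its lowest located minimum at ωB97M-V/def2-TZVP//B3LYP-D3(BJ)/def2-SVP in the gas phase that comes to 6.0 kcal/mol. Beside it I write a barrier in free energy (low modes after Grimme, 1 M) above the reactant at its lowest located minimum at ωB97M-V/def2-TZVP//B3LYP-D3(BJ)/def2-SVP in the gas phase that comes to 5.3 kcal/mol.

Now the starting point of the count. Only one molecule is drawn on the left, so I have no two partners to separate. The path has its own end, though, and I count from it as well. From there the calculation has a barrier in electronic energy above the minimum at the reactant end of the path at ωB97M-V/def2-TZVP//B3LYP-D3(BJ)/def2-SVP in the gas phase that comes to 4.7 kcal/mol.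

Where does the step lead? The closure has a reaction energy in electronic energy between the minima at the two ends of the path at ωB97M-V/def2-TZVP//B3LYP-D3(BJ)/def2-SVP in the gas phase that comes to -39.7 kcal/mol. It also has a reaction energy in electronic energy between the minima at the two ends of the path at B3LYP-D3(BJ)/def2-SVP in the gas phase that comes to -30.6 kcal/mol.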